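Student: When someone quotes the barrier for acetate displacing chloride from ethyl chloride, which number do they mean?

Let us begin with what the drawings show. The anion `C[C:2](=O)[O-:7]` carries its formal negative charge on O7, which is bonded to the carboxylate carbon C2; that carbon also bears a methyl group and a second oxygen. In `C[CH2:4][Cl:6]` the carbon C4 holds the chlorine Cl6, two hydrogens and one methyl group. On the product side stand `C[CH2:4][O:7][C:2](C)=O` and `[Cl-:6]`. Reading across, O7-C4 forms and C4-Cl6 breaks, and the negative charge ends on Cl6.

Before any number, here is how a forecaster who saw only the structures went about it. The forecaster reasoned that the charge shared between the two oxygens of the anion would have to gather on O7, at a cost in energy. It thought that the bond to chlorine would need considerable stretching before the top of the path. The forecaster judged that the methyl group on C4 should add something to the climb. It reasoned that the polar medium would stabilise the starting anion somewhat more than the spread-out charge at the saddle point. For the reaction energy, the forecaster argued that the new bond to oxygen should outweigh the bond given up, with the ester group expected to add stabilisation of its own. Against this, the forecaster mistakenly thought that a small chloride ion would be an intrinsically poorer home for the charge, when chloride is in fact a weaker base than acetate and holds the charge better.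

Now we need a convention, and it is this: unless something else is named, an energy here is an electronic energy at ωB97M-V/def2-TZVP on geometries from B3LYP-D3(BJ)/ma-def2-SVP (with p functions on hydrogen) in a conductor-like polarizable continuum model of acetonitrile, and a barrier is counted from the complex of the two partners; the geometries were optimised in that medium too.

For the saddle point of this step the calculation finds a 19.1 kcal/mol barrier in electronic energy above the complex of the two partners at ωB97M-V/def2-TZVP//B3LYP-D3(BJ)/ma-def2-SVP (with p functions on hydrogen) in a conductor-like polarizable continuum model of acetonitrile. On the height of the climb, the blind forecast of 23.0 kcal/mol for the barrier in electronic energy above the complex of the two partners at ωB97M-V/def2-TZVP//B3LYP-D3(BJ)/ma-def2-SVP (with p functions on hydrogen) in a conductor-like polarizable continuum model of acetonitrile lies 3.9 kcal/mol over the calculated value. The two ends of the path are separated by a reaction energy of -17.9 kcal/mol in electronic energy between the minima at the two ends of the path at ωB97M-V/def2-TZVP//B3LYP-D3(BJ)/ma-def2-SVP (with p functions on hydrogen) in a conductor-like polarizable continuum model of acetonitrile. The blind forecast of -10.0 kcal/mol for the reaction energy in electronic energy between the minima at the two ends of the path at ωB97M-V/def2-TZVP//B3LYP-D3(BJ)/ma-def2-SVP (with p functions on hydrogen) in a conductor-like polarizable continuum model of acetonitrile lies 7.9 kcal/mol over the calculated value.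

That was the bare electronic energy, and your question is really about what comes beside it. Zero-point energy is the vibrational energy that a molecule keeps even in its lowest vibrational state. With that term included, going from electronic energy to electronic energy with zero-point energy at B3LYP-D3(BJ)/ma-def2-SVP (with p functions on hydrogen) in a conductor-like polarizable continuum model of acetonitrile moves the barrier, counted from the complex of the two partners, by 0.7 kcal/mol, which counts as about the same. The next kind is enthalpy, where going from electronic energy to enthalpy at B3LYP-D3(BJ)/ma-def2-SVP (with p functions on hydrogen) in a conductor-like polarizable continuum model of acetonitrile lowers the barrier, counted from the complex of the two partners, by 1.1 kcal/mol. The computed enthalpy figure is an 18.0 kcal/mol barrier in enthalpy above the complex of the two partners at ωB97M-V/def2-TZVP//B3LYP-D3(BJ)/ma-def2-SVP (with p functions on hydrogen) in a conductor-like polarizable continuum model of acetonitrile. Then comes free energy with all modes harmonic: the same saddle point stands at a 19.5 kcal/mol barrier in free energy (harmonic, 1 atm) above the complex of the two partners at ωB97M-V/def2-TZVP//B3LYP-D3(BJ)/ma-def2-SVP (with p functions on hydrogen) in a conductor-like polarizable continuum model of acetonitrile. Changing the standard state leaves us with a 19.5 kcal/mol barrier in free energy (harmonic, 1 M) above the complex of the two partners at ωB97M-V/def2-TZVP//B3LYP-D3(BJ)/ma-def2-SVP (with p functions on hydrogen) in a conductor-like polarizable continuum model of acetonitrile. Finally, with the low modes handled after Grimme, one obtains an 18.8 kcal/mol barrier in free energy (low modes after Grimme, 1 atm) above the complex of the two partners at ωB97M-V/def2-TZVP//B3LYP-D3(BJ)/ma-def2-SVP (with p functions on hydrogen) in a conductor-like polarizable continuum model of acetonitrile.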